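The reactant `CC(=O)O[C:2]1=[CH:7][CH:1]=[CH:8][C@:9]1(C)[CH:5]=O` is a five-membered carbon ring with two double bonds and an acetoxy group. Ring carbon C9 is quaternary: it carries a methyl group and a formyl group, whose carbon is C5. One neighbour of C9 is C8, a ring carbon with one hydrogen and one end of the double bond to C1. The other neighbour is C2, which bears the acetoxy oxygen and is doubly bonded to C7. The step as drawn is `CC(=O)O[C:2]1=[CH:7][CH:1]=[CH:8][C@:9]1(C)[CH:5]=O>>CC(=O)O[C:2]1=[C:9](C)[C@@H:8]([CH:5]=O)[CH:1]=[CH:7]1`. The step drawn here, read from left to right, is a [1,5]-sigmatropic shift of an acyl group around a cyclopentadiene ring. Comparing the two sides, C5-C9 breaks and C5-C8 forms. C9-C2 rises to a double bond and C1-C7 rises to a double bond, while C8-C1 drops to a single bond and C7-C2 drops to a single bond. C8 ends up carrying the formyl group and its hydrogen, and C9 becomes an alkene carbon bearing the methyl group.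

From the structures one would expect the formyl group to be a good migrator on this ring. The forecaster reasoned that C5 could reach the diene terminus through its pi system. The forecaster argued that the carbonyl oxygen lone pair should help the bridging geometry. The forecaster pictured the formyl group already held near C8, and it assumed that this small group would move at low cost. The barrier should then be easier to reach than for a migrating methyl group or a hydrogen. The forecaster reasoned that the product should gain from turning C9 into an alkene carbon. It judged that the tetrasubstituted double bond C2-C9 should beat the less substituted diene of the reactant. The product was expected to lie below the reactant.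

Energies are given in electronic energy at ωB97M-V/def2-TZVP//B3LYP-D3(BJ)/def2-SVP in the gas phase, unless something else is named, and a barrier is counted from the reactant at its lowest located minimum. The saddle point of the shift stands at a barrier in electronic energy above the reactant at its lowest located minimum at ωB97M-V/def2-TZVP//B3LYP-D3(BJ)/def2-SVP in the gas phase that comes to 15.9 kcal/mol. The blind forecast of 21.0 kcal/mol for the barrier in electronic energy above the reactant at its lowest located minimum at ωB97M-V/def2-TZVP//B3LYP-D3(BJ)/def2-SVP in the gas phase lies 5.1 kcal/mol over the calculated value.

The count can also start from another point, and there the calculation has a barrier in electronic energy above the minimum at the reactant end of the path at ωB97M-V/def2-TZVP//B3LYP-D3(BJ)/def2-SVP in the gas phase that comes to 15.9 kcal/mol.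

The same structures can then be taken through other functionals. On the geometries optimised at B3LYP-D3(BJ)/def2-SVP, the saddle point's and those of the minima on both sides, the barrier in electronic energy above the reactant at its lowest located minimum in the gas phase comes to 14.6 kcal/mol at B3LYP-D3(BJ)/def2-SVP, 14.6 kcal/mol at M06-2X/6-311+G(d,p), 11.4 kcal/mol at PBE0-D3(BJ)/def2-TZVP and 15.9 kcal/mol at ωB97M-V/def2-TZVP. Each result can be set against the functional used for the geometries. Set against B3LYP-D3(BJ)/def2-SVP, M06-2X/6-311+G(d,p)//B3LYP-D3(BJ)/def2-SVP moves the barrier, counted from the reactant at its lowest located minimum, by 0.0 kcal/mol, which counts as about the same, both in electronic energy in the gas phase. The next comparison runs likewise: set against B3LYP-D3(BJ)/def2-SVP, PBE0-D3(BJ)/def2-TZVP//B3LYP-D3(BJ)/def2-SVP lowers the barrier, counted from the reactant at its lowest located minimum, by 3.2 kcal/mol, both in electronic energy in the gas phase.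

Continuum solvent comes last. Going from the gas phase to a conductor-like polarizable continuum model of acetonitrile at B3LYP-D3(BJ)/def2-SVP, in electronic energy, moves the barrier, counted from the reactant at its lowest located minimum, by 0.1 kcal/mol, which counts as about the same, and going from the gas phase to the SMD (solvation model based on density) continuum model of acetonitrile at B3LYP-D3(BJ)/def2-SVP, in electronic energy, moves the barrier, counted from the reactant at its lowest located minimum, by 0.1 kcal/mol, which counts as about the same. For the second solvent, going from the gas phase to a conductor-like polarizable continuum model of toluene at B3LYP-D3(BJ)/def2-SVP, in electronic energy, moves the barrier, counted from the reactant at its lowest located minimum, by 0.1 kcal/mol, which counts as about the same, and going from the gas phase to the SMD (solvation model based on density) continuum model of toluene at B3LYP-D3(BJ)/def2-SVP, in electronic energy, moves the barrier, counted from the reactant at its lowest located minimum, by 0.2 kcal/mol, which counts as about the same.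

The step leads to the product `CC(=O)OC1=C(C)[C@@H](C=O)C=C1`. The path closes with a reaction energy of -1.0 kcal/mol in electronic energy between the minima at the two ends of the path at ωB97M-V/def2-TZVP//B3LYP-D3(BJ)/def2-SVP in the gas phase. The geometry optimisation has a reaction energy of -0.5 kcal/mol in electronic energy between the minima at the two ends of the path at B3LYP-D3(BJ)/def2-SVP in the gas phase. The relaxed isomers show a reaction energy of -1.0 kcal/mol in electronic energy between the separate, relaxed molecules of the two sides at ωB97M-V/def2-TZVP//B3LYP-D3(BJ)/def2-SVP in the gas phase. The blind forecast of -5.0 kcal/mol for the reaction energy in electronic energy between the separate, relaxed molecules of the two sides at ωB97M-V/def2-TZVP//B3LYP-D3(BJ)/def2-SVP in the gas phase lies 4.0 kcal/mol under the calculated value.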